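Which groups sit on the reacting atoms of `CC(=O)/[CH:9]=[N+:1](\C)[CH2-:7].CC(=O)[C:5]#[CH:8]>>CC(=O)[C@@H:9]1[N:1](C)[CH2:7][C:5](C(C)=O)=[CH:8]1`? On the left stands the ylide `CC(=O)/[CH:9]=[N+:1](\C)[CH2-:7]`. Its C9 carries an acetyl group and one hydrogen and is double-bonded to N1, which bears a methyl group and the formal positive charge. C7, also bonded to N1, is a methylene end with the formal negative charge. Beside it stands the alkyne `CC(=O)[C:5]#[CH:8]`: C5 carries a second acetyl group, and C8 carries one hydrogen.

The step drawn here, read from left to right, is a 1,3-dipolar cycloaddition of an azomethine ylide to an alkyne.

Which bonds are new on the right? The product is `CC(=O)[C@@H:9]1[N:1](C)[CH2:7][C:5](C(C)=O)=[CH:8]1`, and two bonds form: C9-C8 and C7-C5. They close a five-membered ring, which runs N1, C7, C5, C8, C9 and back to N1.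

What is gone? No bond breaks. C8-C5, triple in the alkyne, is a double bond in the product, and the carbon-nitrogen double bond of the ylide is a single bond there. N1 and C7 carry no formal charge in the product.

What stands at the new ring carbons? C9 is a stereocentre, drawn with one configuration, and its four neighbours are the acetyl group, a hydrogen, N1 and C8. The two acetyl groups stand on C9 and C5, with C8 between them.

One set of geometries, optimised at B3LYP-D3(BJ)/def2-SVP, serves both levels; a reaction energy is the difference between the separate, relaxed molecules of the two sides; all energies are electronic energies in the gas phase.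

For this step the calculation gives a reaction energy of -68.9 kcal/mol at B3LYP/def2-SVP and of -76.3 kcal/mol at B3LYP-D3(BJ)/def2-SVP: the reaction energy shifts by -7.4 kcal/mol.

In this class, with 482 steps counted, the shift has its median at -7.4 kcal/mol; -9.2 kcal/mol to -6.0 kcal/mol holds eight of ten; among those counted, this step lies inside that span.

As to a further step of the class, the class's rule gives its reaction energy at B3LYP-D3(BJ)/def2-SVP as the one at B3LYP/def2-SVP less 7.4 kcal/mol, with a margin of 1.8 kcal/mol, as far as that span reaches from the median; such a margin covers the move from one level to the other and says nothing of the error left at the second.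

Worked on this step, -68.9 kcal/mol less 7.4 kcal/mol makes -76.3 kcal/mol: the value at B3LYP-D3(BJ)/def2-SVP, to the tenth.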